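`CC(C)/[CH:3]=[N+:7](/C)[CH2-:1].C[C:4]#[CH:2]`

Two bonds have to form, C3-C4 and C1-C2, and I write the step down to see them: `CC(C)/[CH:3]=[N+:7](/C)[CH2-:1].C[C:4]#[CH:2]>>CC(C)[C@@H:3]1[N:7](C)[CH2:1][CH:2]=[C:4]1C`. As drawn, from left to right, this step is a 1,3-dipolar cycloaddition of an azomethine ylide to an alkyne. Nothing as drawn breaks outright. C3-N7 drops to a single bond. C4-C2 drops to a double bond. N7 carries the formal plus charge and C1 the formal minus charge. C3 bears the isopropyl group, C4 bears the methyl group, and C2 is the alkyne end with its hydrogen. The new ring holds five atoms: C3, N7, C1, C2 and C4.

Now the questions. How high is the saddle point of this step? Is that height one number or several? What happens to it when I go from one kind of energy to the next? And where do I start the count?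

I take the plainest case and commit to it. The setting, unless another is named: electronic energy, ωB97M-V/def2-TZVP//B3LYP-D3(BJ)/def2-SVP, the gas phase; a barrier is measured from the separated molecules. The calculation assigns this saddle point a 3.7 kcal/mol barrier in electronic energy above the separated molecules at ωB97M-V/def2-TZVP//B3LYP-D3(BJ)/def2-SVP in the gas phase.

Next I bring in the vibrations. Zero-point energy is the vibrational energy that a molecule keeps even at absolute zero. With that term included, I have a 5.4 kcal/mol barrier in electronic energy with zero-point energy above the separated molecules at ωB97M-V/def2-TZVP//B3LYP-D3(BJ)/def2-SVP in the gas phase. Now the thermal terms, one at a time. I write down a 4.7 kcal/mol barrier in enthalpy above the separated molecules at ωB97M-V/def2-TZVP//B3LYP-D3(BJ)/def2-SVP in the gas phase. I move on to a 16.7 kcal/mol barrier in free energy (harmonic, 1 atm) above the separated molecules at ωB97M-V/def2-TZVP//B3LYP-D3(BJ)/def2-SVP in the gas phase. Then I swap the treatment of the low modes and reach a 17.1 kcal/mol barrier in free energy (low modes after Grimme, 1 atm) above the separated molecules at ωB97M-V/def2-TZVP//B3LYP-D3(BJ)/def2-SVP in the gas phase. The standard state is the last switch. I note a 14.8 kcal/mol barrier in free energy (harmonic, 1 M) above the separated molecules at ωB97M-V/def2-TZVP//B3LYP-D3(BJ)/def2-SVP in the gas phase. Its partner with the Grimme treatment is a 15.2 kcal/mol barrier in free energy (low modes after Grimme, 1 M) above the separated molecules at ωB97M-V/def2-TZVP//B3LYP-D3(BJ)/def2-SVP in the gas phase.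

All of that counts from the separated molecules. The two partners also form a complex, and I can start there instead. From that zero I get a 7.8 kcal/mol barrier in electronic energy above the complex of the two partners at ωB97M-V/def2-TZVP//B3LYP-D3(BJ)/def2-SVP in the gas phase. Counted from the complex of the two partners the barrier in electronic energy at B3LYP-D3(BJ)/def2-SVP in the gas phase is 5.2 kcal/mol higher than counted from the separated molecules. One caution: in a basis of this size each partner borrows the other's basis functions once the two are close, which lowers the complex and the transition state by a few kcal/mol against the separated molecules (basis-set superposition).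

Now the far end of the path. The step has a reaction energy of -76.3 kcal/mol in electronic energy between the minima at the two ends of the path at B3LYP-D3(BJ)/def2-SVP in the gas phase. The step also has a reaction energy of -78.8 kcal/mol in electronic energy between the minima at the two ends of the path at ωB97M-V/def2-TZVP//B3LYP-D3(BJ)/def2-SVP in the gas phase.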